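On seeing `[H]/N=N/C=C` and `NO`, the forecaster pictured a four-centre exchange. Read off the structures, the step `[H]/N=[N:9]/[CH:1]=C.O[NH2:5]>>C=[CH2:1].[H]/N=[N:9]/[NH:5]O` changes four bonds. N5-H5 breaks and H5-C1 forms, which puts the hydrogen of the amine on the vinyl carbon. C1-N9 breaks and N5-N9 forms, which hands the diazene nitrogen over to N5. The products are `C=[CH2:1]` and `[H]/N=[N:9]/[NH:5]O`. The reacting atoms C1, N9, N5 and H5 form a ring of four atoms at the transition state.

The forecaster reasoned that such a small ring would force bent partial bonds with poor overlap. It thought that a bridging hydrogen would want to sit in line between its two neighbours, and that the ring would deny it this. The forecaster argued that no cyclic delocalisation would help a ring of four as it might help a ring of six. The substituents were expected to bring no relief. The forecaster judged that the vinyl carbon would accept a hydrogen only reluctantly. It reasoned that the hydroxyl group on N5 would make N5 a poorer nucleophile toward N9, a premise that is probably mistaken, since hydroxylamine is usually a better nucleophile than ammonia (the α-effect). For these reasons the forecaster expected a costly step.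

On the position of the saddle point, the forecaster assumed that the two sides would differ hardly at all in energy. The forecaster concluded that the transition state should therefore be central. The forecaster inferred that both heavy-atom bonds of the ring, the one breaking and the one forming, should be stretched to the same partial length.

Now to the calculation, beginning with the geometry. The saddle point has lengths of 1.84 Å for H5-C1 and 1.47 Å for N5-N9 and 1.07 Å for N5-H5 and 2.21 Å for C1-N9 at the transition state. A word on definitions comes next: charges are IAO charges and bond orders are Wiberg bond orders in the IAO basis, at B3LYP-D3(BJ)/def2-SVP on the data set's geometries. On the two bonds to N9, the calculation gives N5-N9 with a bond order of 0.96 at the transition state and C1-N9 with a bond order of 0.31. For the two bonds to the hydrogen it gives N5-H5 with a bond order of 0.72 and H5-C1 with a bond order of 0.13. As shares of each bond's change: N5-N9 has made 73% of its change in bond order, and C1-N9 has made 73% of its change in bond order. For the hydrogen: N5-H5 has made 22% of its change in bond order, and H5-C1 has made 13% of its change in bond order. Over the whole ring, the four forming and breaking bonds have made 45% of their change in bond order on average. The calculation also gives a synchronicity of 0.60 at the transition state. Among the charges it finds a charge of -0.38 e on C1 at the transition state and a charge of 0.30 e on H5.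

The energies need a convention: energies are given in electronic energy at B3LYP-D3/TZVP in the gas phase, unless something else is named, and a barrier is counted from the separate reactants, each as the data set optimised it on its own. Bond orders and charges are ours, at B3LYP-D3(BJ)/def2-SVP on the geometries of the RGD1 data set; the energies are that set's own, at B3LYP-D3/TZVP; the set assigned the saddle point to this reaction with a trained classifier, and it reports no path followed from it at a DFT level. For the forward direction the calculation gives a barrier in electronic energy at B3LYP-D3/TZVP in the gas phase (above the separate reactants, each as the data set optimised it on its own) that comes to 80.6 kcal/mol. Between the two sides it gives a 3.8 kcal/mol reaction energy in electronic energy at B3LYP-D3/TZVP in the gas phase (between the molecules of the two sides, each as the data set optimised it on its own). At this level, the two sides lie further apart in energy than the forecaster assumed. The back reaction has a 76.8 kcal/mol reverse barrier in electronic energy at B3LYP-D3/TZVP in the gas phase (above the separate products, each as the data set optimised it on its own).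

The verdicts are taken item by item. On the height: the blind forecast of 48.0 kcal/mol for the barrier in electronic energy at B3LYP-D3/TZVP in the gas phase (above the separate reactants, each as the data set optimised it on its own) came out 32.6 kcal/mol too low. On the forming heavy-atom bond: the blind forecast of 1.95 Å for N5-N9 at the transition state came out 0.48 Å too long. On the breaking heavy-atom bond: the forecast of 1.95 Å for C1-N9 came out 0.26 Å too short. On where the saddle point lies: the blind forecast that the transition state would be central holds: the saddle point is central.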